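`C[C:5]#[N+:1][CH2-:4].CC(=O)[C:7](C)=[CH2:3]>>CC(=O)[C@@:7]1(C)[C:5](C)=[N:1][CH2:4][CH2:3]1`

`C[C:5]#[N+:1][CH2-:4].C[C:7](C=O)=[CH2:3]>>C[C:5]1=[N:1][CH2:4][CH2:3][C@:7]1(C)C=O`

The two reactions shown share their class: either one, taken from left to right as drawn, is a 1,3-dipolar cycloaddition of a nitrile ylide to an alkene.

Single change between the two structures: the acetyl member has an acetyl group on C7 where the formyl member has a formyl group, so the carbonyl carbon of that group holds a methyl in the acetyl member and a hydrogen in the formyl member. Left-hand side, both members: the nitrile ylide, with N1 in the middle, C4 a methylene end carrying the formal negative charge, N1 the formal positive one, and C5 at the triple-bonded end. Its partner is an alkene with the double bond C7-C3; C3 is a terminal methylene, and C7 bears a methyl plus the changed group. Right-hand side: one molecule, a five-membered ring containing one nitrogen, with no formal charges. Bonds new on the right, in both members: C5-C7 forms and C4-C3 forms. C7-C3 drops to a single bond, and the carbon-nitrogen triple bond of the ylide appears as a double bond in the ring. No pair of atoms bonded on the left-hand side is separated on the right-hand side. Note for later: the changed group sits directly on C7, an atom whose bonds change, on both sides of each reaction.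

The structures of reactants and products were optimised once, at B3LYP-D3(BJ)/def2-SVP, and both levels use them; a difference of 1.0 kcal/mol or less is too close to call; above that, the lower reaction energy is the more negative or less positive one; gas phase and electronic energy are common to the four reaction energies; either member's reaction energy is a difference between the separate, relaxed molecules of the two sides: right-hand side less left-hand side.

The acetyl member's reaction energy at B3LYP-D3(BJ)/def2-SVP amounts to -68.4 kcal/mol, the formyl member's to -66.6 kcal/mol, so that the acetyl member lies 1.8 kcal/mol lower.

For the reaction energy at B3LYP-D3(BJ)/def2-TZVP the calculation returns -63.3 kcal/mol for the acetyl member and -61.7 kcal/mol for the formyl member: a difference of 1.6 kcal/mol, and the acetyl member lies lower.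

Subtracting the acetyl member's reaction energy from the formyl member's gives the energy of a formal exchange: the formyl member's reaction forwards, the acetyl member's backwards.

Between B3LYP-D3(BJ)/def2-SVP and B3LYP-D3(BJ)/def2-TZVP the shifts in reaction energy are +5.1 kcal/mol for the acetyl member, +4.9 kcal/mol for the formyl member; the difference between the two changes by 0.2 kcal/mol, from +1.8 kcal/mol to +1.6 kcal/mol.

The count for this class covers 149 pairs built from 176 reactions: a reaction energy shifts by 4.8 kcal/mol in the median, a difference by 0.5 kcal/mol (sizes only); eight in ten differences change by 0.9 kcal/mol at most; for the 115 pairs that can be ranked at B3LYP-D3(BJ)/def2-SVP, the ranking at B3LYP-D3(BJ)/def2-TZVP is the same in 104, reversed in none and too close to call in 11; this pair is part of that count.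

Given a further pair from this class, take the difference at B3LYP-D3(BJ)/def2-TZVP to be its value at B3LYP-D3(BJ)/def2-SVP: within 0.9 kcal/mol of that value eight times out of ten; in 104 of the 115 ranked pairs the lower member stays the same; one reaction energy alone shifts by 4.8 kcal/mol in the median, at least double the 0.5 kcal/mol of a difference; the counts compare one setting with the other and give no verdict on either level.

The rule, applied to this pair, misses by 0.2 kcal/mol, within the 0.9 kcal/mol allowed; and the acetyl member keeps the lower reaction energy from B3LYP-D3(BJ)/def2-SVP to B3LYP-D3(BJ)/def2-TZVP.

How often such an estimate holds was counted on some computed cases of the class; for further cases it may hold less often.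

The reaction energies are better taken from ωB97M-V/def2-TZVP, which on the same geometries gives -75.5 kcal/mol for the acetyl member and -73.8 kcal/mol for the formyl member.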